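Two bonds have to be made in `C[Si](C)(C)/[CH:1]=[CH:3]/[CH:6]=[CH2:4].FC[CH:9]=[O:8]>>C[Si](C)(C)[C@@H:1]1[CH:3]=[CH:6][CH2:4][C@@H:9](CF)[O:8]1`: C4-C9 and C1-O8. None has to break outright, though the drawing demands other changes: C3-C1 drops to a single bond, C4-C6 drops to a single bond, C9-O8 drops to a single bond, and C6-C3 rises to a double bond. On the left, C1 carries the trimethylsilyl group and C4 is a methylene end, while C9 is the aldehyde carbon and carries the fluoromethyl group. The product `C[Si](C)(C)[C@@H:1]1[CH:3]=[CH:6][CH2:4][C@@H:9](CF)[O:8]1` is a six-membered ring of C1, C3, C6, C4, C9 and O8, with its one double bond between C3 and C6. The step drawn here, read from left to right, is a hetero-Diels-Alder reaction of a diene with a heterodienophile. The saddle point of this step is exo, and its reacting atoms form a ring of six.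

Before I use a barrier for this pair of starting materials, I want to see which level stands behind it. The saddle point and the minima on both sides were optimised at B3LYP-D3(BJ)/def2-SVP, and every other level here is a single point on those structures. How high is the barrier at the level that found them? What do the other levels give for the barrier and the reaction energy?

What follows is electronic energy at B3LYP-D3(BJ)/def2-SVP in the gas phase, with each barrier counted from the separated molecules, wherever nothing else is named. The step has a barrier of 15.2 kcal/mol at B3LYP-D3(BJ)/def2-SVP in the gas phase, in electronic energy, above the separated molecules. For the conversion of the two starting materials into the ring, the calculation finds a reaction energy of -27.8 kcal/mol at B3LYP-D3(BJ)/def2-SVP in the gas phase, in electronic energy, between the separate, relaxed molecules of the two sides.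

I begin with the basis set of the geometry level kept in place, which brings in B3LYP/def2-SVP. Here the step has a barrier of 23.4 kcal/mol at B3LYP/def2-SVP//B3LYP-D3(BJ)/def2-SVP in the gas phase, in electronic energy, above the separated molecules. The two sides stand at a reaction energy of -19.5 kcal/mol at B3LYP/def2-SVP//B3LYP-D3(BJ)/def2-SVP in the gas phase, in electronic energy, between the separate, relaxed molecules of the two sides. Set against B3LYP-D3(BJ)/def2-SVP, B3LYP/def2-SVP//B3LYP-D3(BJ)/def2-SVP raises the barrier, counted from the separated molecules, by 8.2 kcal/mol; both barriers are in electronic energy in the gas phase.

What does another basis set give? The next level is B3LYP/6-31G(d). This one returns a barrier of 23.4 kcal/mol at B3LYP/6-31G(d)//B3LYP-D3(BJ)/def2-SVP in the gas phase, in electronic energy, above the separated molecules. For the two sides it returns a reaction energy of -18.4 kcal/mol at B3LYP/6-31G(d)//B3LYP-D3(BJ)/def2-SVP in the gas phase, in electronic energy, between the separate, relaxed molecules of the two sides. Set against B3LYP-D3(BJ)/def2-SVP, B3LYP/6-31G(d)//B3LYP-D3(BJ)/def2-SVP raises the barrier, counted from the separated molecules, by 8.2 kcal/mol; both barriers are in electronic energy in the gas phase.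

The remaining level has a different functional and a different basis set: ωB97M-V/def2-TZVP. On the same structures, the step has a barrier of 22.3 kcal/mol at ωB97M-V/def2-TZVP//B3LYP-D3(BJ)/def2-SVP in the gas phase, in electronic energy, above the separated molecules. The conversion into the ring comes to a reaction energy of -26.7 kcal/mol at ωB97M-V/def2-TZVP//B3LYP-D3(BJ)/def2-SVP in the gas phase, in electronic energy, between the separate, relaxed molecules of the two sides. Set against B3LYP-D3(BJ)/def2-SVP, ωB97M-V/def2-TZVP//B3LYP-D3(BJ)/def2-SVP raises the barrier, counted from the separated molecules, by 7.1 kcal/mol; both barriers are in electronic energy in the gas phase.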